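Reacting atoms first, in `O=[C:4]=[CH:8]/[CH:5]=[CH:6]\[CH:3]=[CH:1]\Oc1ccccc1>>O=[C:4]1[CH:8]=[CH:5][CH:6]=[CH:3][C@H:1]1Oc1ccccc1`: C1 carries one hydrogen and the phenoxy group, bound through its oxygen, while C4 is the ketene carbon, double-bonded to its oxygen and to C8. The step drawn here, read from left to right, is a six-electron ring closure of a dienylketene to a cyclohexa-2,4-dienone.

Left side: an open chain of six carbons, running C4, C8, C5, C6, C3, C1, with the ketene at one end and the phenyl ether at the other. Right side: a cyclic ketone, its six-membered carbon ring holding the carbonyl, with the phenoxy group on the ring carbon next to that carbonyl. One new bond, C4-C1, closes the ring. No bond is lost outright; the rest is a reshuffle of double bonds. C4-C8 drops to a single bond. C5-C6 drops to a single bond. C3-C1 drops to a single bond. C8-C5 rises to a double bond. C6-C3 rises to a double bond. On the product side, C1 has four single bonds, to hydrogen, the phenoxy oxygen, C3 and C4, and is drawn as a stereocentre with one defined configuration. C4 is now the carbonyl carbon, bonded to its oxygen, C8 and C1.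

The energies are electronic, in the gas phase; each reaction energy is taken between the reactant and the product, each at its lowest located minimum; the geometries come from B3LYP-D3(BJ)/def2-SVP and stay the same at both levels. This step's reaction energy is -15.8 kcal/mol at M06-2X/def2-TZVP and -18.9 kcal/mol at ωB97M-V/def2-TZVP, a shift of -3.1 kcal/mol. Over 127 counted steps of this class, the same change of level shifts the reaction energy by -2.3 kcal/mol in the median, by -3.1 kcal/mol to -1.8 kcal/mol in eight of ten; this step, one of those counted, lies at the lower end of that span. For a further step in this class, the class's rule gives its reaction energy at ωB97M-V/def2-TZVP as the one at M06-2X/def2-TZVP less 2.3 kcal/mol, give or take 0.8 kcal/mol, as far as that span reaches from the median; what the margin covers is the shift's spread among the counted steps, not the error of either level. On this step: -15.8 kcal/mol less 2.3 kcal/mol gives -18.1 kcal/mol; at ωB97M-V/def2-TZVP the calculation gives -18.9 kcal/mol, 0.8 kcal/mol away, inside the margin.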